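In the diazo compound `COC(=O)[C:4](C#N)=[N+:3]=[N-:2]` the carbon C4 bears a methyl ester group and a cyano group, and it is joined to N3, which in turn carries the terminal nitrogen N2. As drawn, N3 has the positive and N2 the negative formal charge. The partner `OC[C:7]#[CH:6]` is a terminal alkyne. C6 carries only a hydrogen, while C7 bears a hydroxymethyl group.

The product `COC(=O)[C@:4]1(C#N)[N:3]=[N:2][C:7](CO)=[CH:6]1` tells which ends meet. The new bond C4-C6 forms between the diazo carbon and the unsubstituted alkyne carbon, and N2-C7 forms between the terminal nitrogen and the carbon with the hydroxymethyl group. C4-N3 drops to a single bond, and the triple bond C6-C7 is drawn as a double bond in the product. C4 ends with four different neighbours and is a stereocentre in the drawn ring. At the saddle point the reacting atoms C4, N3, N2, C7 and C6 form a ring of five atoms, and in the located arrangement the ester carbonyl group is s-trans to the C4-N3 bond.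

How high is the saddle point above the two starting molecules, and how does that number depend on the level chosen for the energy? All stationary points were optimised once, and every other level enters as a single point on those structures. As for the conventions, the level is B3LYP-D3(BJ)/def2-SVP in the gas phase and the energies are given in electronic energy, unless something else is named; a barrier is counted from the separated molecules.

The shifts come before the barriers themselves. Keeping the same method and enlarging the basis set is the opening change: set against B3LYP-D3(BJ)/def2-SVP, B3LYP-D3(BJ)/def2-TZVP//B3LYP-D3(BJ)/def2-SVP raises the barrier, counted from the separated molecules, by 3.1 kcal/mol, both in electronic energy in the gas phase. Next, with the basis set of the optimisation kept, set against B3LYP-D3(BJ)/def2-SVP, PBE0-D3(BJ)/def2-SVP//B3LYP-D3(BJ)/def2-SVP moves the barrier, counted from the separated molecules, by 0.6 kcal/mol, which counts as about the same, both in electronic energy in the gas phase. Two range-separated levels remain. For the one, set against B3LYP-D3(BJ)/def2-SVP, ωB97M-V/def2-TZVP//B3LYP-D3(BJ)/def2-SVP raises the barrier, counted from the separated molecules, by 5.2 kcal/mol, both in electronic energy in the gas phase. For the other, set against B3LYP-D3(BJ)/def2-SVP, ωB97X-D/6-311+G(d,p)//B3LYP-D3(BJ)/def2-SVP raises the barrier, counted from the separated molecules, by 5.7 kcal/mol, both in electronic energy in the gas phase.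

What are the barriers behind these differences? In the same order of levels, on the geometries optimised at B3LYP-D3(BJ)/def2-SVP, the saddle point's and those of the minima on both sides, the barrier in electronic energy above the separated molecules in the gas phase comes to 15.1 kcal/mol at B3LYP-D3(BJ)/def2-SVP, 18.2 kcal/mol at B3LYP-D3(BJ)/def2-TZVP, 14.5 kcal/mol at PBE0-D3(BJ)/def2-SVP, 20.3 kcal/mol at ωB97M-V/def2-TZVP and 20.8 kcal/mol at ωB97X-D/6-311+G(d,p).

What does ring closure release at these levels? The optimisation level yields a reaction energy in electronic energy between the separate, relaxed molecules of the two sides at B3LYP-D3(BJ)/def2-SVP in the gas phase that comes to -41.3 kcal/mol. With the triple-zeta basis set the calculation finds a reaction energy in electronic energy between the separate, relaxed molecules of the two sides at B3LYP-D3(BJ)/def2-TZVP//B3LYP-D3(BJ)/def2-SVP in the gas phase that comes to -35.6 kcal/mol. The third level has a reaction energy in electronic energy between the separate, relaxed molecules of the two sides at PBE0-D3(BJ)/def2-SVP//B3LYP-D3(BJ)/def2-SVP in the gas phase that comes to -49.4 kcal/mol. Of the range-separated pair, one leads to a reaction energy in electronic energy between the separate, relaxed molecules of the two sides at ωB97M-V/def2-TZVP//B3LYP-D3(BJ)/def2-SVP in the gas phase that comes to -43.4 kcal/mol. The remaining one comes out with a reaction energy in electronic energy between the separate, relaxed molecules of the two sides at ωB97X-D/6-311+G(d,p)//B3LYP-D3(BJ)/def2-SVP in the gas phase that comes to -43.0 kcal/mol.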